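Read from the structures, the case is compact. The dipole `C=C/[CH:9]=[N+:4](\C)[CH2-:6]` bears a vinyl group on C9, a methyl group on its middle atom N4, and hydrogen on C6. The alkene `COC[CH:3]=[CH2:1]` bears a methoxymethyl group on C3, while C1 is a methylene end. The reaction as drawn is `C=C/[CH:9]=[N+:4](\C)[CH2-:6].COC[CH:3]=[CH2:1]>>C=C[C@@H:9]1[N:4](C)[CH2:6][C@H:3](COC)[CH2:1]1`: C9-C1 forms, C6-C3 forms, and C9, N4, C6, C3 and C1 close into a ring of five atoms. C9-N4 drops to a single bond, and C1-C3 drops to a single bond. The second member, the hydrogen member, starts from `C[N+:4](=[CH2:9])[CH2-:6]` and the same alkene. In it, C9 bears hydrogen where the vinyl member has its vinyl group, and every other group stays as drawn. So the one change stands directly on a reacting atom: C9 is an end of the new bond C9-C1, and C6 stands across N4 from it.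

Two matters are open. What does a vinyl group on C9 do to the barrier? And what does it do at the transition state, at the new bond on that carbon and at the new bond on the other end of the dipole?

Here the level is ωB97M-V/def2-TZVP//B3LYP-D3(BJ)/def2-SVP in the gas phase, energies are told in electronic energy and a barrier is measured from the separated molecules, save where something else is named. For the barrier, going from the hydrogen member to the vinyl member raises the barrier in electronic energy above the separated molecules at ωB97M-V/def2-TZVP//B3LYP-D3(BJ)/def2-SVP in the gas phase by 1.1 kcal/mol, from -1.5 kcal/mol to -0.4 kcal/mol.

For the transition states, bond orders are Wiberg bond orders in the IAO basis, at B3LYP-D3(BJ)/def2-SVP. The bond to ask about next is C9-C1, which forms at the carbon bearing the varied group. Has it come as far as C6-C3 in the vinyl member? At the transition state of the vinyl member, C6-C3 and C9-C1 are about equally far along. The hydrogen member poses the same question for the same pair of bonds. At the transition state of the hydrogen member, C9-C1 and C6-C3 are about equally far along. And where on the path do the two saddle points lie? The transition state is early in both members. Set side by side, bond by bond, the two members are about the same in the mean share of their change in bond order that the two forming bonds have made, the share of its change in bond order that C9-C1 has made and the share of its change in bond order that C6-C3 has made, all at the transition state.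

How evenly do C9-C1 and C6-C3 change in the two members? Here the synchronicity at the transition state of the vinyl member, 0.91, is smaller than that at the transition state of the hydrogen member, 0.98.

The step ends at the rings `C=C[C@H]1C[C@@H](COC)CN1C` and `COC[C@@H]1CCN(C)C1`. How do the two reaction energies compare? The reaction energy in electronic energy between the separate, relaxed molecules of the two sides at ωB97M-V/def2-TZVP//B3LYP-D3(BJ)/def2-SVP in the gas phase for the vinyl member, -71.6 kcal/mol, is higher than that for the hydrogen member, -75.9 kcal/mol.

One further comparison concerns the method used for the geometries, where the barrier in electronic energy above the separated molecules at B3LYP-D3(BJ)/def2-SVP in the gas phase for the hydrogen member, -6.0 kcal/mol, is lower than that for the vinyl member, -2.6 kcal/mol.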